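Groups at the reacting atoms, read off `C[C:1]#[N+:6][CH2-:7].C/[N:2]=[CH:9]/CCC#N>>C[C:1]1=[N:6][CH2:7][N:2](C)[C@H:9]1CCC#N`: C1 carries a methyl group and is triple-bonded to N6, which bears the formal plus charge, and C7 is a methylene end with the formal minus charge. On the other partner, N2 carries a methyl group and is double-bonded to C9, and C9 carries one hydrogen and a two-carbon chain ending in a cyano group. As drawn, from left to right, this step is a 1,3-dipolar cycloaddition of a nitrile ylide to an imine. The ylide `[CH2-:7][N+:6]#[C:1]C` reacts through its two ends, C1 and C7, and the imine `C/[N:2]=[CH:9]/CCC#N` through C9 and N2. Two bonds form: C1-C9 joins the methyl-bearing carbon of the ylide to the chain-bearing carbon of the imine, and C7-N2 joins the methylene end to the imine nitrogen. C9-N2 drops to a single bond. New in the product `C[C:1]1=[N:6][CH2:7][N:2](C)[C@H:9]1CCC#N` is a neutral five-membered ring, in which the triple bond of the ylide has become a carbon-nitrogen double bond. C9 is now a stereocentre, and N2 now has three single bonds. The geometries come from B3LYP-D3(BJ)/def2-SVP; the barriers, electronic energies in the gas phase, count from the separated molecules. At B3LYP-D3(BJ)/def2-SVP this step's barrier is 3.3 kcal/mol, at B3LYP-D3(BJ)/def2-TZVP 4.5 kcal/mol: a move by +1.2 kcal/mol. Of its class 30 steps are computed alike: for them that move has a median of +1.7 kcal/mol, and eight of ten lie between +1.3 kcal/mol and +2.7 kcal/mol: this step lies under the lower end of that span. The barrier at B3LYP-D3(BJ)/def2-TZVP of a next step computed alike is estimated by its barrier at B3LYP-D3(BJ)/def2-SVP with the class's median added, give or take 1.0 kcal/mol: eight of ten or more of the counted steps lay inside. If nothing is added, this step's barrier at B3LYP-D3(BJ)/def2-SVP is 1.2 kcal/mol off the one at B3LYP-D3(BJ)/def2-TZVP; the sum with the median, 5.0 kcal/mol, is 0.5 kcal/mol off, within the allowance; the allowance is the longer of the span's two sides from the median, so a step beyond the end nearer the median can still lie within the allowance. This step is one of the 30 steps counted.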